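`N#CC/[CH:9]=[CH:3]/[CH2:6][B:5](Cl)Cl>>N#CC[C@H:9]([CH:3]=[CH2:6])[B:5](Cl)Cl`

`Clc1cccc(/[CH:9]=[CH:3]/[CH2:6][B:5](Cl)Cl)c1>>Clc1cccc([C@H:9]([B:5](Cl)Cl)[CH:3]=[CH2:6])c1`

Each of the two reactions drawn here, read from left to right, is a 1,3-borotropic shift of an allylboron compound.

The single change between the two structures lies in the group on C9: a cyanomethyl group in the cyanomethyl member and a 3-chlorophenyl group in the 3-chlorophenyl member. The cyanomethyl group is a methylene carbon bonded to C9 and bearing a cyano group. The 3-chlorophenyl group is a benzene ring bonded to C9 through one ring carbon, with a chlorine atom meta to that carbon. Apart from that group, the two reactants are identical. Each has a chain of three carbons, C9, C3 and C6. C9 and C3 are joined by a double bond, drawn trans, and C9 also bears one hydrogen. C6 is a methylene carbon bonded to C3 and to B5, and B5 carries two chlorine atoms. In both reactions, B5-C9 forms and B5-C6 breaks. C6-C3 rises to a double bond, and C3-C9 drops to a single bond. The changed group therefore stands directly on a carbon that acquires a new bond to boron. In each product, C9 is a stereocentre bearing B5, one hydrogen, C3 and the changed group, while C3 and C6 make up a vinyl group with C6 as its methylene end.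

Both kinds of energy rest on the geometries computed at B3LYP-D3(BJ)/def2-SVP, and the harmonic frequencies are computed there too; the two barriers have the same kind of zero: the reactant at its lowest located minimum; gaps of 1.0 kcal/mol or less are left uncalled; every barrier below is computed at B3LYP-D3(BJ)/def2-SVP in the gas phase; for the free energies every molecule counts as an ideal gas at 1 atm and 298.15 K.

In electronic energy, the cyanomethyl member has a barrier of 24.7 kcal/mol and the 3-chlorophenyl member one of 26.0 kcal/mol; between the two lies a gap of 1.3 kcal/mol, the cyanomethyl member being the lower.

The cyanomethyl member's barrier stands at 26.9 kcal/mol and the 3-chlorophenyl member's at 27.9 kcal/mol in free energy; with 1.0 kcal/mol between the two, the barriers are too close to call.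

The change from electronic energy to free energy moves the cyanomethyl member's barrier by +2.2 kcal/mol and the 3-chlorophenyl member's by +1.9 kcal/mol; the gap, the 3-chlorophenyl member's barrier less the cyanomethyl member's, goes from +1.3 kcal/mol to +1.0 kcal/mol: a move of 0.3 kcal/mol.

Taking the counted pairs of the class together, 130 pairs of 95 reactions, a single barrier moves by a median of 2.2 kcal/mol, the gap of a pair by a median of 0.5 kcal/mol, signs left aside; eight of ten gaps stay within 0.9 kcal/mol; 88 of the pairs have a gap that is called in electronic energy: in free energy the order is kept in 82 of these, turned round in none and too close to call in 6; this pair is one of those counted.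

If a further pair of this class is in question, the estimate of the gap in free energy is the gap in electronic energy, to within 0.9 kcal/mol in eight cases of ten; the barriers themselves move at least twice as far: 2.2 kcal/mol in the median against 0.5 kcal/mol; the 0.9 kcal/mol comes from the spread of the gaps' moves and says nothing of the error of the harmonic treatment.

The gap of this pair moves by 0.3 kcal/mol, which lies within the 0.9 kcal/mol that covers eight cases of ten; the order of the two is called in electronic energy and too close to call in free energy.

How often such an estimate holds was counted on some computed cases of the class; for further cases it may hold less often.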